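How close do the two reacting carbons sit at the transition state, and how high is the barrier for getting there?

The step as drawn: `c1(CC2=C(C)CC[C@@H]3[C@@]2(CCCC3(C)C)C)c(O)c[c:4]c(OC[CH:1]=[CH2:8])c1OC>>COc1c2OC[CH:1][CH2:8][c:4]2cc(O)c1CC1=C(C)CC[C@@H]2[C@]1(C)CCCC2(C)C`.

What happens here is a closure of a six-membered ring by an aryl radical at an allyl group.

Reading the reactant, note to self: the radical centre is C4, an aromatic ring carbon with no hydrogen drawn on it. One neighbour of C4 is an aromatic carbon with a hydrogen. The other neighbour carries the ether oxygen, and from that oxygen a methylene leads to C1, which is double-bonded to the terminal carbon C8. Further round the aromatic ring sit a methoxy group, a hydroxyl group and, between those two, a methylene linking a bicyclic group that has a double bond of its own. None of these three groups stands on C4 or on its neighbours' chain to C8.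

Bond bookkeeping: C8-C4 forms, and nothing breaks. C8-C1 falls to a single bond. The product has its radical centre on C1.

Open questions: how long is the forming bond at the saddle point? Has the double bond stretched there, or does it look as it does in the reactant?

The double bond starts out with a C8-C1 length of 1.32 Å in the path's first minimum. The two bonds in question come out as C8-C4 at 2.32 Å at the saddle point and C8-C1 at 1.35 Å at the saddle. The ring-closed radical carries a C8-C4 distance of 1.51 Å in the path's last minimum and C8-C1 at 1.48 Å at the product end of the path.

Now the energies: the zero is the minimum at the start of the path, in gas-phase free energy (low modes after Grimme, at 298 K and 1 atm).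

The energies and geometries stem from a neural network potential, OrbMol v2.

How high is the climb? The calculation puts it at a 6.0 kcal/mol barrier. One initial conformer underlies the barrier.

And where does the step finish? The ring closure comes with a -38.6 kcal/mol reaction energy, from start to end of the path. The potential imitates ωB97M-V/def2-TZVPD.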